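`CN(C)C(=O)c1cc[n:4]cc1.N#C[CH2:8][Br:6]`

Study notes, for later: one saddle point, several barriers. The amide partner has a six-membered ring with one nitrogen in it. That ring nitrogen, N4, carries no substituent as drawn, and the dimethylamide group sits on the ring carbon para to it. In the other partner, C8 is a methylene end that bears Br6 and the cyano group. The whole reaction, with labels on the reacting atoms, is `CN(C)C(=O)c1cc[n:4]cc1.N#C[CH2:8][Br:6]>>CN(C)C(=O)c1cc[n+:4]([CH2:8]C#N)cc1.[Br-:6]`. N4-C8 forms and C8-Br6 breaks in the same step. On the right, N4 has a formal positive charge, C8 bridges N4 and the cyano group, and Br6 stands alone as bromide with a formal negative charge. The dimethylamide group and the cyano group are unchanged as drawn. The step drawn here, read from left to right, is a Menshutkin-type alkylation of an azine at nitrogen by an alkyl halide.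

So what is the barrier of this step? How high is it, from which starting point is it counted, and what happens to it when the same geometries go to other levels?

For these notes, the level is ωB97M-V/def2-TZVP//B3LYP-D3(BJ)/ma-def2-SVP (with p functions on hydrogen) in a conductor-like polarizable continuum model of acetonitrile and the energies are given in electronic energy, unless something else is named; a barrier is counted from the separated molecules; the geometries were optimised in that medium too. This step has a barrier in electronic energy above the separated molecules at ωB97M-V/def2-TZVP//B3LYP-D3(BJ)/ma-def2-SVP (with p functions on hydrogen) in a conductor-like polarizable continuum model of acetonitrile that comes to 17.7 kcal/mol.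

Now the starting point. Two partners can be counted from apart, or from the complex that they form at the reactant end of the path. With that other zero, the saddle point carries a barrier in electronic energy above the complex of the two partners at ωB97M-V/def2-TZVP//B3LYP-D3(BJ)/ma-def2-SVP (with p functions on hydrogen) in a conductor-like polarizable continuum model of acetonitrile that comes to 21.1 kcal/mol. Only the zero has moved; the saddle point is the same structure. Counted from the complex of the two partners the barrier in electronic energy at B3LYP-D3(BJ)/ma-def2-SVP (with p functions on hydrogen) in a conductor-like polarizable continuum model of acetonitrile is 4.0 kcal/mol higher than counted from the separated molecules. The depth of the complex is no sharp number here: in a double-zeta basis close partners borrow each other's basis functions, and that lowers both the complex and the transition state by a few kcal/mol against the separated molecules.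

What comes out when the energy of those same structures is taken at other levels? The barrier in electronic energy above the separated molecules in a conductor-like polarizable continuum model of acetonitrile, always with the saddle point and the minima on both sides as optimised at B3LYP-D3(BJ)/ma-def2-SVP (with p functions on hydrogen), comes to 9.8 kcal/mol at B3LYP-D3(BJ)/ma-def2-SVP (with p functions on hydrogen), 17.6 kcal/mol at M06-2X/def2-TZVP, 18.0 kcal/mol at ωB97X-D/def2-TZVP and 17.7 kcal/mol at ωB97M-V/def2-TZVP.

Last, where the step leads: to the charged pair on the right of the drawing. This step has a -14.5 kcal/mol reaction energy in electronic energy between the minima at the two ends of the path at ωB97M-V/def2-TZVP//B3LYP-D3(BJ)/ma-def2-SVP (with p functions on hydrogen) in a conductor-like polarizable continuum model of acetonitrile. The path shows a -19.5 kcal/mol reaction energy in electronic energy between the minima at the two ends of the path at B3LYP-D3(BJ)/ma-def2-SVP (with p functions on hydrogen) in a conductor-like polarizable continuum model of acetonitrile.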